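Take the labels on this reaction and ask which bonds have to be made and broken: `COC(=O)[C:5](/[CH:1]=[N:3]/c1ccccc1OC)=[N+:7]=[N-:4]>>COC(=O)[c:5]1[cH:1][n:3](-c2ccccc2OC)[n:4][n:7]1`. As drawn, from left to right, this step is a ring closure of an alpha-diazoimine to a 1,2,3-triazole. One bond has to be made, N3-N4, and it joins the two ends of the open chain of five atoms N3, C1, C5, N7 and N4. Which bond has to break outright? None: every pair of atoms bonded on the left stays bonded on the right. What you must change on N3-C1, C1-C5 and C5-N7 is the bond order. N3-C1 and C5-N7 are double bonds on the left, and each drops to a single bond. C1-C5 is a single bond on the left, and with the ring written out in localised double bonds, it rises to a double bond.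

What sits at the reacting atoms? Read the left-hand molecule along the chain. N4 is the terminal nitrogen of the diazo group and carries the formal negative charge. N7, the central nitrogen, carries the formal positive charge and is doubly bonded to C5. C5 also bears the methyl ester group and is singly bonded to C1. C1 bears one hydrogen and is doubly bonded to N3, the imine nitrogen. N3 bears a phenyl ring with a methoxy group on the ring carbon next to the one attached to N3.

And what is new on the right? You now have a neutral ring of five atoms, in which N3 bears the aryl group and two ring neighbours, and N4 has a nitrogen on either side. Gas phase, electronic energies, barriers from the reactant at its lowest located minimum; the geometries come from B3LYP-D3(BJ)/def2-SVP. The barrier of this step: 5.5 kcal/mol at B3LYP-D3(BJ)/def2-SVP; 7.9 kcal/mol at ωB97M-V/def2-TZVP; the move, +2.4 kcal/mol. Among the 64 steps of its class computed alike the median move is +1.9 kcal/mol; between +0.4 kcal/mol and +2.6 kcal/mol lie eight of ten: this step lies inside that span. In eight of ten or more of these steps the class's median, added to the barrier at B3LYP-D3(BJ)/def2-SVP, gave the barrier at ωB97M-V/def2-TZVP to within 1.5 kcal/mol: on a next step of the class computed alike allow for that much. This step's own sum, 7.4 kcal/mol, misses its barrier at ωB97M-V/def2-TZVP by 0.5 kcal/mol: within the allowance.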